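Let us put the drawing on the board: `c1csc([C:3]#[N+:7][O-:5])c1.CS/[CH:9]=[CH:6]/C>>CS[C@H:9]1[C:3](c2cccs2)=[N:7][O:5][C@@H:6]1C`. On the left, C3 carries a thiophene ring and is triply bonded to N7, and N7 holds O5, with a formal plus charge on N7 and a formal minus charge on O5. In the other molecule, C9 carries the sulfur of a methylthio group, and its double-bond neighbour C6 carries a methyl group. The step drawn here, read from left to right, is a 1,3-dipolar cycloaddition of a nitrile oxide to an alkene. Partner A is `[O-:5][N+:7]#[C:3]c1cccs1`, which bears C3, O5 and N7, and partner B is `C/[CH:6]=[CH:9]/SC`, which bears C6 and C9.

Reading across the arrow, C3 bonds to C9 and O5 bonds to C6, so two bonds form and a ring closes through C3, N7, O5, C6 and C9. C9-C6 drops to a single bond. C3-N7 is drawn triple on the left and double on the right. In the product, the thiophene ring stays on C3, the methylthio group stays on the neighbouring C9, and the methyl group stays on C6, which is now bound to O5.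

Now the open questions. Do the two new bonds build up in a single passage, or does an intermediate stand between the two sides? How long are they at the saddle point, and how far has each come there? Which partner gives electrons to the other? What does it cost to bend each partner into shape, how high is the barrier, and where does the step end?

For the route between the two sides, the path runs in one stage. At the saddle point we meet 2.21 Å for C3-C9 and 2.29 Å for O5-C6 at the transition state. The ring closes with C3-C9 at 1.51 Å at the product end of the path and O5-C6 at 1.45 Å.

How far along is that in terms of bonding? By bond order is meant the Wiberg bond order in the IAO basis, by charge the IAO charge, at B3LYP-D3(BJ)/def2-SVP. At the saddle point we read C3-C9 with a bond order of 0.30 at the transition state and O5-C6 with a bond order of 0.23. In the bonds that the partners bring along we find C3-N7 with a bond order of 2.02, C9-C6 with a bond order of 1.58 and O5-N7 with a bond order of 1.39. C3-C9 has covered 30% of the way to its product bond order, and O5-C6 has covered 25% of the way to its product bond order. The two forming bonds have made 27% of their change in bond order on average. The pair of forming bonds has a synchronicity of 0.91 at the transition state. On the question of position, the saddle point is early.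

Now the electrons. Partner B has given up 0.08 e of charge at the transition state, and partner A has taken up 0.08 e of charge at the transition state.

We turn to the energies. Unless the sentence names something else, read every energy as electronic energy at ωB97X-D/def2-TZVP on geometries from B3LYP-D3(BJ)/def2-SVP in the gas phase and every barrier as measured from the separated molecules. The climb comes out as a 17.4 kcal/mol barrier at ωB97X-D/def2-TZVP//B3LYP-D3(BJ)/def2-SVP in the gas phase, in electronic energy, above the separated molecules.

What does the bending cost? The electronic distortion energy of partner B at B3LYP-D3(BJ)/def2-SVP in the gas phase, 7.7 kcal/mol, is smaller than that of partner A, 20.9 kcal/mol. For the balance at the saddle point, the 20.9 kcal/mol of electronic energy to distort partner A, the 7.7 kcal/mol of electronic energy to distort partner B and the electronic interaction energy of -19.2 kcal/mol between them add up to the barrier of 9.4 kcal/mol in electronic energy above the separated molecules at B3LYP-D3(BJ)/def2-SVP in the gas phase.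

And where does the step end? The ring lies at the end of a -46.2 kcal/mol reaction energy at ωB97X-D/def2-TZVP//B3LYP-D3(BJ)/def2-SVP in the gas phase, in electronic energy, between the separate, relaxed molecules of the two sides.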